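`C/[N:9]=[N+:3](\C)[N-:2]C(=O)C(F)(F)F.c1csc([C:8]#[CH:5])c1`

The ring of atoms where the bonds change has five members, N9, N3 and N2 from one molecule and C8 and C5 from the other: `C/[N:9]=[N+:3](\C)[N-:2]C(=O)C(F)(F)F.c1csc([C:8]#[CH:5])c1>>C[N:9]1[N:3](C)[N:2](C(=O)C(F)(F)F)[C:8](c2cccs2)=[CH:5]1`. The molecule with the nitrogens is an open chain of three of them. N9, at one end, carries a methyl group and a double bond to N3, the middle nitrogen, which carries a second methyl group and the formal plus charge. N2, at the other end, carries the formal minus charge and a trifluoroacetyl group, attached through its carbonyl carbon. The other molecule is a thiophene ring with a terminal alkyne on the carbon next to sulfur: C8 is the alkyne carbon bonded to the thiophene, and C5 is the alkyne carbon carrying hydrogen. Two bonds form: N9-C5 joins the chain's methyl-bearing end to the hydrogen-bearing alkyne carbon, and N2-C8 joins the trifluoroacetyl-bearing end to the thiophene-bearing alkyne carbon. N9-N3 drops to a single bond, and C5-C8 drops to a double bond. The product has one new ring of five atoms, three nitrogens in a row and two carbons, and it is drawn with no formal charges. We have computed 47 reactions of this reaction's class ourselves and counted them into a card (the numbers of one class's reactions, counted together); as drawn, each of them is a 1,3-dipolar cycloaddition of an azimine to an alkyne; they all pair an azimine that bears methyl groups on its middle nitrogen and one end nitrogen and a group on the other, with a terminal alkyne; of each the card counts the path that bonds the substituted carbon of the alkyne to the end nitrogen of the dipole that bears no methyl group; they have 15 to 19 non-hydrogen atoms in all. Energies are electronic energies at ωB97M-V/def2-TZVP//B3LYP-D3(BJ)/def2-SVP in the gas phase; a barrier counts from the separated molecules. Eight of ten barriers of the card lie between 11.3 kcal/mol and 17.7 kcal/mol; the median is 15.1 kcal/mol. As an estimate for a member left out, the median of the others has a mean absolute error of 2.4 kcal/mol; for 51% of the members it lies within two kcal/mol. Made without this reaction, the estimate is 15.2 kcal/mol. Computed, this reaction's barrier comes to 13.1 kcal/mol. This reaction's barrier falls inside the span of eight of ten of the card's barriers. At 2.1 kcal/mol too high, the estimate's miss is about as large as the card's mean error of 2.4 kcal/mol. At the saddle point, N9-C5 spans 1.96 Å to 2.06 Å over the card's middle eight tenths, is estimated at 2.02 Å and calculated at 1.99 Å; N2-C8 spans 2.24 Å to 2.46 Å over the card's middle eight tenths, is estimated at 2.33 Å and calculated at 2.42 Å. Which of the two forming bonds is the longer, the estimate has right: N2-C8.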